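`C[C:5]#[N+:1][C-:4](c1ccccc1Cl)[CH:6]=[CH2:9]>>C[C:5]1=[N:1][C:4](c2ccccc2Cl)=[CH:6][CH2:9]1`

`CO[C-:4]([CH:6]=[CH2:9])[N+:1]#[C:5]C>>CO[C:4]1=[CH:6][CH2:9][C:5](C)=[N:1]1`

The pair shown is made of two reactions of a single class: each time, from left to right as drawn, a 1,5-electrocyclisation of a C-vinyl nitrile ylide.

A single group separates the two reactions: where the 2-chlorophenyl member has a 2-chlorophenyl group on C4, the methoxy member has a methoxy group. The left-hand side of each is an open chain with the atoms C9, C6, C4, N1 and C5 in a row, a positive formal charge on N1, a negative formal charge on C4 and a methyl group on C5. C9 is a terminal methylene end, double-bonded to C6, and C5 is triple-bonded to N1. The right-hand side of each is a neutral ring of five atoms: C5, N1, C4, C6 and C9. The new bond is C5-C9, a single bond that closes this ring. C6-C9 drops to a single bond and C4-C6 rises to a double bond. C5-N1 is drawn triple on the left and double on the right. The two formal charges are gone. The changed group sits directly on C4, an atom whose bonds change, on both sides: on the negatively charged carbon of the chain, then on a ring carbon of the double bond C4-C6. In the 2-chlorophenyl member a carbon of the phenyl ring is attached to C4, with chlorine on the adjacent ring carbon; in the methoxy member the attached atom is oxygen.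

Gas phase and electronic energy are common to the four reaction energies; which member has the lower, that is the more negative, reaction energy is said only for differences above 1.0 kcal/mol; structures are not part of the comparison: reactants and products are those optimised at B3LYP-D3(BJ)/def2-SVP for both levels; both reaction energies are defined alike: the difference between the reactant and the product, each at its lowest located minimum, with the left-hand side subtracted. The 2-chlorophenyl member has a reaction energy of -43.3 kcal/mol at B3LYP/def2-SVP, the methoxy member one of -44.9 kcal/mol; the two differ by 1.6 kcal/mol, with the methoxy member the lower. Taken at B3LYP-D3(BJ)/def2-SVP, the reaction energy is -43.1 kcal/mol in the 2-chlorophenyl member's case and -45.8 kcal/mol in the methoxy member's: the methoxy member is lower in reaction energy by 2.7 kcal/mol. The difference, the methoxy member's reaction energy less the 2-chlorophenyl member's, is what a formal exchange would cost or give: the methoxy member's reaction forwards together with the 2-chlorophenyl member's backwards. Between B3LYP/def2-SVP and B3LYP-D3(BJ)/def2-SVP the shifts in reaction energy are +0.2 kcal/mol for the 2-chlorophenyl member, -0.9 kcal/mol for the methoxy member; the difference between the two changes by 1.1 kcal/mol, from -1.6 kcal/mol to -2.7 kcal/mol. For this class the count runs over 121 pairs, which draw on 108 reactions: one reaction energy shifts by 0.9 kcal/mol and a pair's difference by 0.5 kcal/mol (median sizes); in eight pairs out of ten the difference changes by 0.9 kcal/mol at most; of 87 pairs with a lower member at B3LYP/def2-SVP, that member is still the lower at B3LYP-D3(BJ)/def2-SVP in 78, the other one in none, and the call is too close in 9; this pair was itself counted for the class. Given a further pair from this class, take the difference at B3LYP-D3(BJ)/def2-SVP to be its value at B3LYP/def2-SVP: within 0.9 kcal/mol of that value eight times out of ten; the ranking is kept in 78 of 87 ranked pairs; one reaction energy alone shifts by 0.9 kcal/mol in the median, more than the 0.5 kcal/mol of a difference but short of double; whether either level is right in itself, these counts do not say. Carried over unchanged, this pair's difference would be off by 1.1 kcal/mol, outside the 0.9 kcal/mol allowed; the ranking is the same both times: the methoxy member lies lower at B3LYP/def2-SVP and at B3LYP-D3(BJ)/def2-SVP.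

How often such an estimate holds was counted on some computed cases of the class; for further cases it may hold less often.

B3LYP-D3(BJ)/def2-SVP puts the reaction energies too high: on the same geometries ωB97M-V/def2-TZVP gives -51.8 kcal/mol for the 2-chlorophenyl member and -54.4 kcal/mol for the methoxy member.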